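Start with the groups as drawn in this step, a tertiary alcohol carbon bearing a vinyl group and, one carbon along, an aldehyde group: `C=[CH:1][C:4](C)(C(N)[CH:5]=[O:8])[OH:6]>>C=[CH:1][CH:5](C(N)[C:4](C)=[O:6])[OH:8]`. The class of this step gathers steps that start from one molecule, drawn from two public data sets and recomputed alike, in each of which, as here, a carbon-carbon bond forms, a hydrogen-oxygen bond forms, a carbon-carbon bond breaks, a hydrogen-oxygen bond breaks, a carbon-oxygen single bond becomes a double bond and a carbon-oxygen double bond becomes a single bond. Membership goes by the changing bonds and by which of them share an atom, not by what else the molecule bears; the largest member has 10 non-hydrogen atoms.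

Which atoms carry what in the reactant, `C=[CH:1][C:4](C)([OH:6])C(N)[CH:5]=[O:8]`? C4 holds the hydroxyl oxygen O6, with its hydrogen H6, and it also bears a methyl group. C1 is the inner carbon of the vinyl group, and it is bonded to C4. C5 is the aldehyde carbon, double-bonded to O8 and bearing its own hydrogen. The one carbon between C4 and C5 bears the amino group. Which bonds change? Two bonds break: C4-C1 breaks and O6-H6 breaks. Two bonds form: C1-C5 forms and O8-H6 forms. C4-O6 rises to a double bond, and C5-O8 drops to a single bond. At the saddle point the reacting atoms form a ring of six atoms. And what is new in the product, `C=[CH:1][CH:5]([OH:8])C(N)[C:4](C)=[O:6]`? You now have a methyl ketone at C4, and C5 bears a hydroxyl group, the vinyl group and a hydrogen.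

Geometries from B3LYP-D3(BJ)/def2-SVP; on them electronic energies in the gas phase, barriers from the minimum at the reactant end of the path. From B3LYP/def2-SVP to B3LYP-D3(BJ)/def2-SVP this step's barrier goes from 54.3 kcal/mol to 54.0 kcal/mol: by -0.3 kcal/mol. Among the 178 steps of its class computed alike the median move is -0.9 kcal/mol; between -1.9 kcal/mol and 0.0 kcal/mol lie eight of ten: this step lies inside that span. Here the allowance outweighs the class's median move, -0.9 kcal/mol; what carries over to a next step computed alike is the barrier at B3LYP/def2-SVP plus the class's median, with an allowance of 1.0 kcal/mol, as an estimate of the barrier at B3LYP-D3(BJ)/def2-SVP: the sum lay that near in eight of ten or more of the steps counted. This step's own barriers, 54.3 kcal/mol at B3LYP/def2-SVP and 54.0 kcal/mol at B3LYP-D3(BJ)/def2-SVP, differ by 0.3 kcal/mol; adding the median gives 53.4 kcal/mol and leaves 0.6 kcal/mol: within the allowance; here the barrier at B3LYP/def2-SVP taken as it is lies nearer than the sum. This step is itself among the 178 steps counted.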